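`F[C:3](=[CH2:8])[CH:5]=[O:6].C1C[CH:9]=[CH:1]1>>F[C:3]1=[CH:5][O:6][C@@H:9]2CC[C@@H:1]2[CH2:8]1`

`CC[C:3](=[CH2:8])[CH:5]=[O:6].C1C[CH:9]=[CH:1]1>>CC[C:3]1=[CH:5][O:6][C@@H:9]2CC[C@@H:1]2[CH2:8]1`

One class holds both reactions shown: taken from left to right as drawn, either one is a hetero-Diels-Alder reaction of a heterodiene with an alkene.

Both reactions hold the same alkene, a four-membered carbon ring whose double bond joins C1 and C9, and the same four-atom heterodiene chain of O6, C5, C3 and C8, in which C5 is an aldehyde carbon and C8 a methylene end. In the fluoro member and in the ethyl member alike, the left-hand side consists of these two separate molecules. The right-hand side is one bicyclic molecule, in which a six-membered ring of O6, C5, C3, C8, C1 and C9 shares the C1-C9 edge with the four-membered ring. The right-hand side has two bonds that the left-hand side lacks: C8-C1 forms, and O6-C9 forms. The double bonds of the left-hand side are gone: C8-C3, C5-O6 and C1-C9 each drop to a single bond, while C3-C5 rises to a double bond. The one group that is changed is a fluorine atom in the fluoro member and an ethyl group in the ethyl member. On both sides it sits on C3, itself an atom whose bonds change, and C3 is next to C8, one end of a new bond.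

Only the level changes; the reaction energies stay electronic and in the gas phase; which member has the lower, that is the more negative, reaction energy is said only for differences above 1.0 kcal/mol; the four numbers rest on the structures optimised at B3LYP-D3(BJ)/def2-SVP; both reaction energies are defined alike: the difference between the separate, relaxed molecules of the two sides, with the left-hand side subtracted.

The reaction energies at M06-2X/def2-TZVP are -34.4 kcal/mol (the fluoro member) and -33.0 kcal/mol (the ethyl member); the two differ by 1.4 kcal/mol, with the fluoro member the lower.

The fluoro member's reaction energy at ωB97M-V/def2-TZVP amounts to -33.9 kcal/mol, the ethyl member's to -33.2 kcal/mol; neither is named as the lower, since 0.7 kcal/mol is too close to call.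

The difference, the ethyl member's reaction energy less the fluoro member's, is what a formal exchange would cost or give: the ethyl member's reaction forwards together with the fluoro member's backwards.

As the level changes, the fluoro member's reaction energy shifts by +0.5 kcal/mol, the ethyl member's by -0.2 kcal/mol; that takes the difference from +1.4 kcal/mol to +0.7 kcal/mol: a change of 0.7 kcal/mol.

The count for this class covers 112 pairs built from 141 reactions: 0.3 kcal/mol is the median size of a difference's change, 0.5 kcal/mol that of a reaction energy's shift; in eight pairs out of ten the change is 0.5 kcal/mol or less; a lower member can be named at M06-2X/def2-TZVP in 85 pairs: at ωB97M-V/def2-TZVP the same member is lower in 80, the other in none, and the call is too close in 5; this pair was itself counted for the class.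

On a further pair from this class, the difference at M06-2X/def2-TZVP is kept as the estimate at ωB97M-V/def2-TZVP, with 0.5 kcal/mol either way covering eight cases out of ten; in 80 of the 85 ranked pairs the lower member stays the same; for a single reaction energy the median shift is 0.5 kcal/mol: above a difference's 0.3 kcal/mol, yet under twice that; the 0.5 kcal/mol reflects how the differences scatter, not how accurate either level is.

For this pair the rule is off by 0.7 kcal/mol, a miss outside the 0.5 kcal/mol that covers eight pairs in ten; the ranking that can be given at M06-2X/def2-TZVP, with the fluoro member lower, is too close to call at ωB97M-V/def2-TZVP.

How often such an estimate holds was counted on some computed cases of the class; for further cases it may hold less often.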